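The left side of `O=[C:9]1[CH:1]=[C:4](C(F)(F)F)[C@@H:5]1OC(F)(F)F>>O=[C:9]=[CH:1]/[C:4](C(F)(F)F)=[CH:5]/OC(F)(F)F` shows a four-membered ring with a carbonyl group, a trifluoromethyl group and a trifluoromethoxy group on its carbons. The carbonyl oxygen sits on C9, the trifluoromethyl group on C4 and the trifluoromethoxy group on C5, which also bears one hydrogen. C1 bears one hydrogen and stands between C9 and C4. C5 is joined to C9 by the ring bond that is missing from the structure on the right.

As drawn, from left to right, this step is an electrocyclic ring opening of a cyclobutenone to a vinylketene.

The drawn structures fix the bookkeeping of the step. C9-C5 breaks. C9-C1 rises to a double bond, C4-C5 rises to a double bond, and C1-C4 drops to a single bond.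

The forecaster thought the carbonyl on C9 would weaken the adjacent ring bond. The forecaster reasoned that the oxygen donor on C5 should stabilise positive character at that carbon as C9-C5 stretched. It reasoned that the trifluoromethyl group on C4 would make C4 a better sink for the electrons shifting out of C1-C4. The forecaster expected these groups to lower the barrier. The forecaster expected an exothermic step. It concluded from this and from the donor on C5 that the transition state should come early. The forecaster pictured a single smooth stage with no hidden intermediate on the path.

The path can now be followed from its reactant end. The level is B3LYP-D3(BJ)/def2-SVP in the gas phase and the energies are given in electronic energy, unless something else is named; a barrier is counted from the minimum at the reactant end of the path. By bond order is meant the Wiberg bond order in the IAO basis. The atoms to look at are C9 and C5, and at 4% of the stretch of the path in which the bonds change the electronic energy at B3LYP-D3(BJ)/def2-SVP in the gas phase is 7.9 kcal/mol above the minimum at the reactant end of the path, with C9-C5 at 1.65 Å (bond order 0.84).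

Where does the transition state lie? The transition state comes at 60% of the stretch of the path in which the bonds change. For the ring bond, C9-C5 is half changed at 57% of that stretch. The blind forecast that the transition state would be early does not hold: judged by how far the bond changes have come, the transition state is central.

How high is the climb to that saddle point? The calculation gives a barrier of 21.9 kcal/mol in electronic energy above the minimum at the reactant end of the path at B3LYP-D3(BJ)/def2-SVP in the gas phase. Alongside it stands a barrier of 25.2 kcal/mol in electronic energy above the minimum at the reactant end of the path at ωB97M-V/def2-TZVP//B3LYP-D3(BJ)/def2-SVP in the gas phase. On the height, the blind forecast of 26.0 kcal/mol for the barrier in electronic energy above the minimum at the reactant end of the path at B3LYP-D3(BJ)/def2-SVP in the gas phase lies 4.1 kcal/mol over the calculated value. Concerning the shape of the profile, the blind forecast that the path would run in one stage holds: the path runs in one stage.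

Beyond the transition state, C9-C5 is again the bond to look at: at 97% of the stretch of the path in which the bonds change the electronic energy at B3LYP-D3(BJ)/def2-SVP in the gas phase is 8.9 kcal/mol above the minimum at the reactant end of the path, with C9-C5 at 2.47 Å (bond order 0.10). The point at 97% of that stretch is not the path's end: its energy stands 13.9 kcal/mol above the minimum at the product end of the path. The step shows a reaction energy of -5.0 kcal/mol in electronic energy between the minima at the two ends of the path at B3LYP-D3(BJ)/def2-SVP in the gas phase.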